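Read from the drawn structure, the reactant `C=[C:8]=[N:6][C:3](C)=[C:5]=C` is an open chain in which N6 links two cumulated units. On one side N6 is doubly bonded to C8, and C8 carries a terminal methylene group through a further double bond. On the other side N6 is singly bonded to C3, which bears a methyl group and is doubly bonded to C5; C5 in turn carries its own terminal methylene group. C8 and C5 are thus the two central carbons of the cumulated units, and they stand at the ends of the sequence C8, N6, C3, C5.

In the product `C=[C:8]1[C:5](=C)[C:3](C)=[N:6]1` these ends are joined. The bond C8-C5 forms. C3-C5 drops to a single bond, C3-N6 rises to a double bond, and N6-C8 drops to a single bond. Both terminal methylene groups and the methyl group on C3 are drawn unchanged on either side of the arrow. At the saddle point the reacting atoms form a ring of four atoms.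

The geometries of the saddle point and of the minima on both sides were optimised at B3LYP-D3(BJ)/def2-SVP in the gas phase, and the other two levels are single points on those geometries. Two questions are open. How high is the barrier to this closure, and how much does that number move when the level is changed? A convention comes ahead of any energy: barriers are counted from the minimum at the reactant end of the path; unless something else is named they are given in electronic energy, in the gas phase, at B3LYP-D3(BJ)/def2-SVP.

For the closure the calculation gives a barrier in electronic energy above the minimum at the reactant end of the path at B3LYP-D3(BJ)/def2-SVP in the gas phase that comes to 29.5 kcal/mol. Between the two ends of the path it gives a reaction energy in electronic energy between the minima at the two ends of the path at B3LYP-D3(BJ)/def2-SVP in the gas phase that comes to -14.7 kcal/mol.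

Next in line is the first of the single-point levels, where the calculation gives a barrier in electronic energy above the minimum at the reactant end of the path at M06-2X/def2-TZVP//B3LYP-D3(BJ)/def2-SVP in the gas phase that comes to 31.3 kcal/mol. As for the shift, set against B3LYP-D3(BJ)/def2-SVP, M06-2X/def2-TZVP//B3LYP-D3(BJ)/def2-SVP raises the barrier, counted from the minimum at the reactant end of the path, by 1.8 kcal/mol, both in electronic energy in the gas phase. The accompanying value for the closure as a whole is a reaction energy in electronic energy between the minima at the two ends of the path at M06-2X/def2-TZVP//B3LYP-D3(BJ)/def2-SVP in the gas phase that comes to -14.3 kcal/mol.

What does the remaining level give on the same set of geometries? For the closure it yields a barrier in electronic energy above the minimum at the reactant end of the path at ωB97M-V/def2-TZVP//B3LYP-D3(BJ)/def2-SVP in the gas phase that comes to 29.3 kcal/mol. The calculation also gives a reaction energy in electronic energy between the minima at the two ends of the path at ωB97M-V/def2-TZVP//B3LYP-D3(BJ)/def2-SVP in the gas phase that comes to -17.2 kcal/mol. As for the shift, set against B3LYP-D3(BJ)/def2-SVP, ωB97M-V/def2-TZVP//B3LYP-D3(BJ)/def2-SVP moves the barrier, counted from the minimum at the reactant end of the path, by 0.1 kcal/mol, which counts as about the same, both in electronic energy in the gas phase.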